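What could the forecaster see, and what not? It saw the reactant `C[CH2:8][C:3](=O)[CH:1](N)[CH2:2]N` and the product `C[CH2:8][CH:1](N)[C:3](=O)[CH2:2]N`, the list of bonds that change, and the name of the method. It saw no length, no bond order and no energy from the calculation.

What do the drawn structures alone say? In the reactant the carbonyl carbon C3 is bonded to the methylene carbon C8 of the ethyl group and to C1. C1 bears an amino group and is bonded to C2, the carbon of the aminomethyl group. In the product the two groups have changed places. C1-C8 forms and C2-C3 forms. C1-C2 breaks and C8-C3 breaks. The bond between C1 and C3 is drawn on both sides, so the four reacting atoms make a ring of four. Nothing is split off, and there is one molecule on the product side.

What did the forecaster make of this? The forecaster reasoned that neither amino group and no lone pair would assist the two shifts. It thought that the carbonyl oxygen would keep its double bond and, mistakenly, that this oxygen could not take up the migrating electrons; a carbonyl oxygen can take up an electron pair when a group shifts to its carbon. A four-centre exchange of two saturated carbon groups should have poor orbital overlap, so the forecaster expected a very large barrier. The forecaster judged the two sides to be of the same kind of ketone, so it expected a transition state in the middle. The two forming bonds should then be stretched to similar partial lengths, and the forecaster guessed that the one to the carbonyl carbon would be slightly the longer.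

What has to be known to test the geometry? The four distances in the ring at the saddle point. The calculation gives 2.51 Å for C1-C8 and 1.67 Å for C2-C3 and 2.49 Å for C1-C2 and 1.57 Å for C8-C3 at the transition state. How do the two forming bonds compare? Here C2-C3 at the transition state, 1.67 Å, is shorter than C1-C8, 2.51 Å. And the two breaking ones? Here C1-C2 at the transition state, 2.49 Å, is longer than C8-C3, 1.57 Å.

A distance alone does not say how much bonding is there, and a second measure is needed. On what that measure is: the bond orders are of Wiberg's kind, in the IAO basis and the charges are IAO charges, at B3LYP-D3(BJ)/def2-SVP on the data set's geometries. For the forming pair, the bond order of C1-C8 at the transition state, 0.03, is smaller than that of C2-C3, 0.74. For the breaking pair, the bond order of C8-C3 at the transition state, 0.89, is larger than that of C1-C2, 0.09. How far has each bond come between the two sides? For the aminomethyl group, C1-C2 stands at 90% of its change in bond order at the transition state, and C2-C3 stands at 77% of its change in bond order. For the ethyl group, C8-C3 stands at 9% of its change in bond order, and C1-C8 stands at 2% of its change in bond order. Set against each other, C1-C2 is further along than C8-C3 at the transition state, and at the transition state, C1-C8 is less advanced than C2-C3. One figure for the whole ring is also at hand: on average the four forming and breaking bonds stand at 45% of their change in bond order at the transition state.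

Where does the charge sit in this picture? The calculation gives a charge of 0.11 e on C1 and a charge of -0.13 e on C2. On the other two ring atoms it gives a charge of 0.23 e on C3 and a charge of -0.25 e on C8.

Now the energies, and what they mean has to be fixed beforehand. For everything below, the level is B3LYP-D3/TZVP in the gas phase and the energies are given in electronic energy, unless something else is named; a barrier is counted from the reactant as the data set optimised it on its own. Bond orders and charges are ours, at B3LYP-D3(BJ)/def2-SVP on the geometries of the RGD1 data set; the energies are that set's own, at B3LYP-D3/TZVP; the set assigned the saddle point to this reaction with a trained classifier, and it reports no path followed from it at a DFT level. How high is the saddle point? The calculation gives a barrier in electronic energy at B3LYP-D3/TZVP in the gas phase (above the reactant as the data set optimised it on its own) that comes to 56.5 kcal/mol. How do the two sides stand to each other? The calculation gives a -0.6 kcal/mol reaction energy in electronic energy at B3LYP-D3/TZVP in the gas phase (between the molecules of the two sides, each as the data set optimised it on its own). For the way back it gives a 57.1 kcal/mol reverse barrier in electronic energy at B3LYP-D3/TZVP in the gas phase (above the product as the data set optimised it on its own).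

What became of each item? On the height: the blind forecast of 88.0 kcal/mol for the barrier in electronic energy at B3LYP-D3/TZVP in the gas phase (above the reactant as the data set optimised it on its own) came out 31.5 kcal/mol too high. On the bond from C1 to the ethyl carbon: the blind forecast of 2.15 Å for C1-C8 at the transition state came out 0.36 Å too short. On the bond from the aminomethyl carbon to the carbonyl carbon: the forecast of 2.20 Å for C2-C3 came out 0.53 Å too long. On the position of the saddle point: the blind forecast that the transition state would be central holds: the transition state is central.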